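I start with the drawing: `[C-:4]#[O+:3].C#C[C:6](=O)[OH:2]>>C#C[C:6](=O)[C:4](=[O:3])[OH:2]`. C6 is a carboxyl carbon. It carries a doubly bonded oxygen and the hydroxyl oxygen O2, and next to it stands a carbon-carbon triple bond. C4 is the carbon of carbon monoxide, triply bonded to O3 and joined to nothing else. Partner A is `[C-:4]#[O+:3]`, which bears O3 and C4, and partner B is `C#C[C:6](=O)[OH:2]`, which bears O2 and C6.

Now the bonds. C4-C6 forms. C4-O2 forms. C6-O2 breaks. So C4 ends up between C6 and O2. The product keeps the triple bond and the carbonyl on C6, and C4 now carries O3 and O2.

What would one expect from the structures alone? The forecaster pictured an insertion of C4 into a carbon-oxygen bond. The forecaster reasoned that the lone pair of C4 would begin bonding to C6 at the start. It judged C6 to be a strong acceptor. O2 should be a weak nucleophile toward C4, and its shift should trail. So C4-C6 should stand further along than C4-O2 at the transition state. It guessed a length for each of these two bonds, and it expected C4-O2 to be the longer. The forecaster reasoned that the stability of carbon monoxide and the stretching of a strong bond would set the height of the barrier, and it guessed a figure from that.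

I go to the transition state. C4, C6 and O2 form a ring of three atoms there, with C4-O3 outside it. The saddle point shows C4-C6 at 1.61 Å and C4-O2 at 1.89 Å and C6-O2 at 1.71 Å at the transition state. On the new carbon-carbon contact, the forecast of 1.85 Å for C4-C6 came out 0.24 Å too long. The forecast of 2.05 Å for C4-O2 came out 0.16 Å too long.

How far has each bond come? I need a measure. By bond order is meant the Wiberg bond order in the IAO basis, by charge the IAO charge, at B3LYP-D3(BJ)/def2-SVP. C4-C6 has covered 84% of the way to its product bond order at the transition state. C6-O2 has covered 55% of the way to its product bond order. C4-O2 has covered 34% of the way to its product bond order. I compare the two new bonds directly: the bond order of C4-C6 at the transition state, 0.74, is larger than that of C4-O2, 0.40. The blind forecast that C4-C6 would be further along than C4-O2 at the transition state holds: at the transition state, C4-C6 is further along than C4-O2. I settle the sequence next: along the path C4-C6 changes before C4-O2. Along the path the bonds change in one stage.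

Where does that put the saddle point between the two ends? On average the three forming and breaking bonds stand at 58% of their change in bond order at the transition state, and this is a central transition state.

Which partner gives electrons? Partner A has given up 0.25 e of charge at the transition state, and partner B has taken up 0.25 e of charge at the transition state.

Now the height. Barriers are counted from the complex of the two partners; unless something else is named they are given in electronic energy, in the gas phase, at M06-2X/def2-TZVP//B3LYP-D3(BJ)/def2-SVP. The calculation gives a 65.0 kcal/mol barrier in electronic energy above the complex of the two partners at M06-2X/def2-TZVP//B3LYP-D3(BJ)/def2-SVP in the gas phase. The blind forecast of 55.0 kcal/mol for the barrier in electronic energy above the complex of the two partners at M06-2X/def2-TZVP//B3LYP-D3(BJ)/def2-SVP in the gas phase came out 10.0 kcal/mol too low.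

What does it cost to bend each partner into shape? The electronic distortion energy of partner B at B3LYP-D3(BJ)/def2-SVP in the gas phase, 45.9 kcal/mol, is larger than that of partner A, 0.2 kcal/mol.

Last question: where does the step end? It closes with a reaction energy of 2.2 kcal/mol in electronic energy between the minima at the two ends of the path at M06-2X/def2-TZVP//B3LYP-D3(BJ)/def2-SVP in the gas phase.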